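Two new bonds have to be made in `CC(=O)[CH:9]=[N+:8]=[N-:4].c1coc([C:2]#[CH:6])c1>>CC(=O)[C@H:9]1[N:8]=[N:4][C:2](c2ccco2)=[CH:6]1`: C9-C6 and N4-C2. Nothing is torn apart outright, yet the drawing changes in both partners: C9-N8 drops to a single bond, and C6-C2, a triple bond on the left, stands as a double bond on the right. Follow the atoms and you see what gets built. C9 carries the acetyl group, C2 carries the furan ring, and C6 carries a hydrogen. C9 joins C6, the terminal nitrogen N4 joins C2, and the chain C9, N8, N4 closes onto the alkyne as a ring of five atoms.

As drawn, from left to right, this step is a 1,3-dipolar cycloaddition of a diazo compound to an alkyne.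

What does the saddle point look like? The reacting atoms form a ring of five atoms there, and the arrangement is s-trans: the oxygen of the carbonyl group on C9 lies on the side of its bond to C9 away from the double bond C9-N8.

Now you want the barrier. How high is it? And what do you mean by "the barrier": which kind of energy, counted from where, and from which method? Does one saddle point carry one number or several? Fix the terms: here the level is ωB97M-V/def2-TZVP//B3LYP-D3(BJ)/def2-SVP in the gas phase, energies are told in electronic energy and a barrier is measured from the separated molecules, save where something else is named. For our step, the calculation gives a barrier of 16.9 kcal/mol above the separated molecules, in electronic energy at ωB97M-V/def2-TZVP//B3LYP-D3(BJ)/def2-SVP in the gas phase.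

Does that number stay put when you change the method? Hold the structures still and swap the method: one set of structures, the saddle point and the minima on both sides as optimised at B3LYP-D3(BJ)/def2-SVP, gives a barrier in electronic energy above the separated molecules in the gas phase of 13.5 kcal/mol at B3LYP-D3(BJ)/def2-SVP, 18.6 kcal/mol at M06-2X/def2-TZVP, 14.7 kcal/mol at PBE0-D3(BJ)/def2-TZVP, 16.2 kcal/mol at ωB97X-D/def2-SVP and 16.9 kcal/mol at ωB97M-V/def2-TZVP.

Now take the comparisons one at a time. Going from B3LYP-D3(BJ)/def2-SVP to M06-2X/def2-TZVP//B3LYP-D3(BJ)/def2-SVP, in electronic energy in the gas phase, raises the barrier, counted from the separated molecules, by 5.1 kcal/mol. Next, going from B3LYP-D3(BJ)/def2-SVP to PBE0-D3(BJ)/def2-TZVP//B3LYP-D3(BJ)/def2-SVP, in electronic energy in the gas phase, raises the barrier, counted from the separated molecules, by 1.2 kcal/mol. Then, going from B3LYP-D3(BJ)/def2-SVP to ωB97X-D/def2-SVP//B3LYP-D3(BJ)/def2-SVP, in electronic energy in the gas phase, raises the barrier, counted from the separated molecules, by 2.7 kcal/mol.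

Where does the step lead? It leads to the five-membered ring `CC(=O)[C@@H]1C=C(c2ccco2)N=N1`. The step has a reaction energy of -38.2 kcal/mol between the minima at the two ends of the path, in electronic energy at B3LYP-D3(BJ)/def2-SVP in the gas phase. The same step also has a reaction energy of -43.2 kcal/mol between the minima at the two ends of the path, in electronic energy at ωB97M-V/def2-TZVP//B3LYP-D3(BJ)/def2-SVP in the gas phase.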